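`C1CC([CH2:5]/[CH:4]=[CH:3]\[CH:6]=[CH:11]/[CH:10]=[CH2:2])C1>>C1CC(/[CH:5]=[CH:4]/[CH:3]=[CH:6]\[CH:11]=[CH:10]/[CH3:2])C1`

`N#Cc1cccc([CH2:5]/[CH:4]=[CH:3]\[CH:6]=[CH:11]/[CH:10]=[CH2:2])c1>>N#Cc1cccc(/[CH:5]=[CH:4]/[CH:3]=[CH:6]\[CH:11]=[CH:10]/[CH3:2])c1`

As drawn, from left to right, either reaction is a [1,7]-sigmatropic hydrogen shift.

What stays the same in the cyclobutyl member and the 3-cyanophenyl member is the chain: seven carbons in the order C5, C4, C3, C6, C11, C10, C2. C5 is saturated and carries H5. Three double bonds are drawn along the chain, at C4-C3, C6-C11 and C10-C2, with C2 as the methylene end; C4-C3 and C6-C11 are drawn cis. Each molecule is an open-chain triene with one substituent on its saturated end. In both reactions H5-C5 breaks and H5-C2 forms, and the hydrogen goes from one end of the chain to the other. In the same step C5-C4 rises to a double bond, C4-C3 drops to a single bond, C3-C6 rises to a double bond, C6-C11 drops to a single bond, C11-C10 rises to a double bond and C10-C2 drops to a single bond.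

The one group that is changed sits on C5, right on an atom of a reacting bond. In the cyclobutyl member it is a four-membered carbon ring, joined to C5 through one ring carbon. In the 3-cyanophenyl member it is a benzene ring, also joined to C5 through one ring carbon, with a cyano group two ring atoms along from that carbon, further off from the reacting atoms. The products are trienes on the same seven carbons, now with double bonds at C5-C4, C3-C6 and C11-C10, C5-C4 drawn trans and the other two cis, and with C2 as a methyl end.

The energies at both levels rest on the geometries optimised at B3LYP-D3(BJ)/def2-SVP; the kind of energy and the medium stay the same throughout: electronic energy, in the gas phase; the zero of both barriers is the reactant at its lowest located minimum; gaps of 1.0 kcal/mol or less are left uncalled.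

For the cyclobutyl member the barrier at B3LYP-D3(BJ)/def2-SVP is 20.7 kcal/mol, for the 3-cyanophenyl member it is 18.2 kcal/mol: the two lie 2.5 kcal/mol apart, and the 3-cyanophenyl member has the lower barrier.

At ωB97M-V/def2-TZVP the calculation gives 26.9 kcal/mol for the cyclobutyl member and 25.2 kcal/mol for the 3-cyanophenyl member; the gap is 1.7 kcal/mol, and the lower barrier is the 3-cyanophenyl member's.

Between B3LYP-D3(BJ)/def2-SVP and ωB97M-V/def2-TZVP the two barriers move by +6.2 kcal/mol (the cyclobutyl member) and +7.0 kcal/mol (the 3-cyanophenyl member); with its sign, as the 3-cyanophenyl member's barrier less the cyclobutyl member's, the gap reads -2.5 kcal/mol and then -1.7 kcal/mol: a move of 0.8 kcal/mol.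

Over 165 counted pairs, made of 68 reactions of this class, a single barrier moves by a median of 6.2 kcal/mol, the gap of a pair by a median of 0.5 kcal/mol, signs left aside; eight of ten gaps stay within 0.8 kcal/mol; of the 103 pairs whose gap is called at B3LYP-D3(BJ)/def2-SVP, the order at ωB97M-V/def2-TZVP is the same in 80, the reverse in none and too close to call in 23; this pair is one of those counted.

When a further pair of the class is taken up, the estimate of the gap at ωB97M-V/def2-TZVP is the gap at B3LYP-D3(BJ)/def2-SVP, to within 0.8 kcal/mol in eight cases of ten; a single barrier is another matter: its median move, 6.2 kcal/mol, is at least twice the gap's, 0.5 kcal/mol; these numbers leave aside how near either level comes to the truth.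

Worked on this pair: a move of 0.8 kcal/mol, within the allowance of 0.8 kcal/mol; the 3-cyanophenyl member has the lower barrier at B3LYP-D3(BJ)/def2-SVP and at ωB97M-V/def2-TZVP alike: the order holds.

How often such an estimate holds was counted on some computed cases of the class; for further cases it may hold less often.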